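A: Begin with what the forecaster could see. It had the drawn structures, the list of bonds that change, the method and the medium. It had no geometry of the saddle point and no energy.

B: And the structures themselves?

A: The reactant is `C=[CH:9][CH:3](O)[CH2:5][C:1](=O)CO`. C3 carries a hydroxyl group and the vinyl carbon C9. C5 is the methylene carbon that links C3 to the ketone carbon C1. The products are `O[CH:3]=[CH2:5]` and `C=[CH:9][C:1](=O)CO`.

B: Then the bookkeeping is plain. C1-C9 forms. C3-C9 breaks. C5-C1 breaks. The hydroxyl hydrogen stays on its oxygen, as drawn on both sides.

A: Yes, and the reacting atoms C9, C3, C5 and C1 close a ring of four atoms at the transition state.

B: What did the forecaster make of that ring?

A: The forecaster pictured a shift of the vinyl group across four centres, coupled to a fragmentation. It reasoned that such shifts of carbon groups would be unfavourable in orbital terms. The forecaster thought the carbonyl oxygen and the hydroxyl group should ease the cost somewhat, but it expected the tight geometry of the four-membered array to outweigh that help. From those two arguments it expected a very high barrier.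

B: How about the position of the saddle point?

A: The forecaster reasoned that two neutral closed-shell products should leave the energy balance close to even. It therefore expected a transition state neither near the reactant nor near the products.

B: And the lengths?

A: The forecaster argued that the vinyl carbon would be bridging, so the new bond to the ketone carbon should still be long. It expected the bond from the methylene carbon to the ketone carbon to be clearly stretched as well.

B: Good. Now the optimised saddle point. Start with the new bond.

A: The optimised structure has a C1-C9 distance of 1.82 Å at the transition state. On that bond, the forecast of 2.20 Å for C1-C9 was 0.38 Å too long.

B: Where does it end up?

A: The enone has a C1-C9 distance of 1.49 Å at the product end of the path.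

B: Next the bond between C5 and C1.

A: It starts from a C5-C1 distance of 1.52 Å at the reactant end of the path, and the saddle point shows a C5-C1 distance of 1.59 Å at the transition state. The forecast of 2.10 Å for C5-C1 was 0.51 Å too long.

B: How does the other breaking bond stand beside it?

A: C5-C1 at the transition state, 1.59 Å, is shorter than C3-C9, 2.12 Å.

B: Lengths are one measure. How far have the bonds come in electronic terms?

A: A definition is needed here: by bond order is meant the Wiberg bond order in the IAO basis, by charge the IAO charge, at B3LYP-D3(BJ)/def2-SVP. By that measure C1-C9 has made 58% of its change in bond order at the transition state, and C3-C9 has made 66% of its change in bond order. For the third bond, C5-C1 has made 15% of its change in bond order.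

B: What does the sequence along the path look like for that third bond?

A: Along the path C5-C1 lags behind C1-C9, and along the path C3-C9 changes before C5-C1. All the same, the path runs in one stage.

B: And the mean of the three?

A: On average the three forming and breaking bonds stand at 46% of their change in bond order at the transition state. As to where the saddle point lies, the blind forecast that the transition state would be central holds: this is a central transition state.

B: Which motion carries the system over the top?

A: The mode has a single imaginary frequency of 680i cm-1, and of the stretching of the three forming and breaking bonds in the imaginary mode, C1-C9 makes up 58%.

B: That leaves the height. State the convention.

A: For the energies, unless something else is named, an energy here is an electronic energy at ωB97M-V/def2-TZVP on geometries from B3LYP-D3(BJ)/def2-SVP in the gas phase, and a barrier is counted from the minimum at the reactant end of the path.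

B: How high is it, then?

A: In the calculation the step has a barrier in electronic energy above the minimum at the reactant end of the path at ωB97M-V/def2-TZVP//B3LYP-D3(BJ)/def2-SVP in the gas phase that comes to 74.4 kcal/mol. Regarding that height, the blind forecast of 62.0 kcal/mol for the barrier in electronic energy above the minimum at the reactant end of the path at ωB97M-V/def2-TZVP//B3LYP-D3(BJ)/def2-SVP in the gas phase was 12.4 kcal/mol too low.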